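On seeing `[F:3][C:8][Cl:9].C[SiH:2](C)C>>C[Si:2](C)(C)[C@@H:8]([F:3])[Cl:9]`, the forecaster thought of the fluorine on the divalent carbon C8, which should feed lone-pair density into the empty p orbital there. The forecaster reasoned that this donation would make the carbon less electrophilic.

As drawn, from left to right, this step is an insertion of a singlet carbene into the Si-H bond of a hydrosilane.

Partner A is `[F:3][C:8][Cl:9]`, which bears F3, C8 and Cl9, and partner B is `C[SiH:2](C)C`, which bears Si2 and H2.

What can be read off the drawing? C8 bears F3 and Cl9, and Si2 carries three methyl groups and H2. The bonds C8-Si2 and C8-H2 form, Si2-H2 breaks, and the drawn product is `C[Si](C)(C)[C@@H](F)Cl`.

How high should the barrier be? From the structures one would expect the empty orbital on C8 to engage the electron-rich Si2-H2 bond. The forecaster reasoned that this bond would be long and weak, with a hydridic hydrogen. The forecaster judged that the three methyl groups on Si2 would add electron density there. A low barrier should result from all this. The fluorine on C8 should push that barrier up somewhat. The forecaster concluded that the barrier would be low yet clearly present.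

Where on the path should the highest point lie? The forecaster expected a strongly exothermic step, since two strong bonds would replace one weak Si2-H2 bond. The forecaster reasoned that a high-energy divalent carbon would be consumed as well. The transition state should therefore lie early. At that point Si2-H2 should be stretched only modestly from its normal length. The forming C8-Si2 bond should still be long, well beyond its final value.

Now to the computed path. The calculation locates a saddle point with a single imaginary frequency of 257i cm-1. Along the path the bonds change in one stage. C8-H2 makes up 58% of the stretching of the three forming and breaking bonds in the imaginary mode, C8-Si2 makes up 37% of the stretching of the three forming and breaking bonds in the imaginary mode and Si2-H2 makes up 5% of the stretching of the three forming and breaking bonds in the imaginary mode.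

How long are the three bonds at this saddle point? For the new bond to silicon, the optimised structures have a C8-Si2 distance of 1.92 Å at the product end of the path and a C8-Si2 distance of 2.33 Å at the transition state. The forecast of 2.45 Å for C8-Si2 came out 0.12 Å too long, which counts as a hit.

The bond that breaks starts from an Si2-H2 distance of 1.50 Å at the reactant end of the path and stands at an Si2-H2 distance of 1.56 Å at the transition state. The forecast of 1.65 Å for Si2-H2 came out 0.09 Å too long, which counts as a hit.

For the bond from C8 to the migrating hydrogen, the structures give a C8-H2 distance of 1.69 Å and a C8-H2 distance of 1.10 Å at the product end of the path.

The charges are IAO charges and the bond orders are of Wiberg's kind, in the IAO basis, at B3LYP-D3(BJ)/def2-SVP. How far have the bonds come at the saddle point? The structure there carries a C8-Si2 bond order of 0.32 at the transition state, a C8-H2 bond order of 0.35 and an Si2-H2 bond order of 0.58. The two bonds from C8 to its halogens have an F3-C8 bond order of 1.07 and a C8-Cl9 bond order of 1.09. On average the three forming and breaking bonds stand at 37% of their change in bond order. The blind forecast that the transition state would be early holds: this is an early transition state.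

Which way does charge move between the partners? The two orbitals to set side by side are the HOMO of partner B at -8.3 eV at B3LYP-D3(BJ)/def2-SVP and the LUMO of partner A at -3.0 eV at B3LYP-D3(BJ)/def2-SVP. The gap from the HOMO of partner B to the LUMO of partner A at B3LYP-D3(BJ)/def2-SVP, 5.3 eV, is smaller than the gap from the HOMO of partner A to the LUMO of partner B at B3LYP-D3(BJ)/def2-SVP, 8.9 eV. Partner A has taken up 0.23 e of charge at the transition state, and partner B has given up 0.23 e of charge at the transition state. On the carbon, the path has 0.10 e on C8 at the reactant end of the path and 0.01 e on C8 at the transition state. On the silicon, it has 0.97 e on Si2 at the reactant end of the path and 1.06 e on Si2 at the transition state. On the migrating hydrogen, it has -0.17 e on H2 at the reactant end of the path and -0.07 e on H2 at the transition state.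

What does it cost to bring the two partners into this shape? Energies enter here, and barriers are counted from the separated molecules; unless something else is named they are given in electronic energy, in the gas phase, at M06-2X/def2-TZVP//B3LYP-D3(BJ)/def2-SVP. The electronic distortion energy of partner A at B3LYP-D3(BJ)/def2-SVP in the gas phase, 0.7 kcal/mol, is smaller than that of partner B, 4.8 kcal/mol. Against that cost stands an electronic interaction energy of -3.2 kcal/mol between the two distorted partners at the transition state at B3LYP-D3(BJ)/def2-SVP in the gas phase.

What does the whole step release? The calculation gives a -74.8 kcal/mol reaction energy in electronic energy between the separate, relaxed molecules of the two sides at M06-2X/def2-TZVP//B3LYP-D3(BJ)/def2-SVP in the gas phase.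

How high, finally, is the climb to the saddle point? One figure for it is a 2.4 kcal/mol barrier in electronic energy above the separated molecules at B3LYP-D3(BJ)/def2-SVP in the gas phase. The main figure is a 3.2 kcal/mol barrier in electronic energy above the separated molecules at M06-2X/def2-TZVP//B3LYP-D3(BJ)/def2-SVP in the gas phase. The blind forecast of 7.0 kcal/mol for the barrier in electronic energy above the separated molecules at M06-2X/def2-TZVP//B3LYP-D3(BJ)/def2-SVP in the gas phase came out 3.8 kcal/mol too high.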